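`N[C:9]1=[N:1]C[C:3](=O)[CH2:2]N1`

Which bonds have to be made and broken among C2, C3, C9 and N1 as you go through `N[C:9]1=[N:1]C[C:3](=O)[CH2:2]N1>>N[C@:9]1([N:1]2C[C:3]2=O)N[CH2:2]1`? The steps classed with this one are steps that start from one molecule, taken from a public data set and computed anew; they share one pattern of bonds with it: a carbon-carbon bond forms, a carbon-nitrogen bond forms, a carbon-carbon bond breaks and a carbon-nitrogen double bond becomes a single bond. Of a structure only the changing bonds, and which of them have an atom in common, decide on membership; 10 non-hydrogen atoms is the largest member's size.

What do you have in front of you in the reactant? A single six-membered ring that holds two nitrogens and a ketone. C9 is the ring carbon between those two nitrogens: it carries an amino group outside the ring, a double bond to N1 and a single bond to the other ring nitrogen. C3 is the ketone carbon. C2 is the methylene carbon beside it, attached to that other ring nitrogen, and a further methylene links C3 to N1 on the opposite side. Now read the changes. C2-C3 breaks and C2-C9 forms. C3-N1 forms, and C9-N1 drops to a single bond. Where does that put the reacting atoms at the saddle point? C2, C3, N1 and C9 form a ring of four atoms there. And what is new in the product? You get two three-membered rings, linked through C9-N1. One holds C9, C2 and the other ring nitrogen; the second holds N1, C3 and the methylene carbon. C9 now bears four single bonds, and C3 bears N1 beside its oxygen.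

Both barriers are electronic energies in the gas phase, counted from the minimum at the reactant end of the path, on geometries from B3LYP-D3(BJ)/def2-SVP. -0.1 kcal/mol: by so much this step's barrier moves from B3LYP/def2-SVP, 98.9 kcal/mol, to B3LYP-D3(BJ)/def2-SVP, 98.8 kcal/mol. Of its class 101 steps are computed alike: for them that move has a median of -0.6 kcal/mol, and eight of ten lie between -1.7 kcal/mol and 0.0 kcal/mol: this step lies inside that span. The class moves by -0.6 kcal/mol in the median, by less than its allowance; on a single step the median may help or not; for a next step computed alike expect the barrier at B3LYP-D3(BJ)/def2-SVP within 1.1 kcal/mol of its barrier at B3LYP/def2-SVP plus the class's median: eight of ten or more of the counted steps lay inside. On this step itself the barrier at B3LYP/def2-SVP lies 0.1 kcal/mol from the one at B3LYP-D3(BJ)/def2-SVP; the median added brings it to 98.3 kcal/mol, 0.5 kcal/mol away: within the allowance; for this one step adding the median widens the miss. This step belongs to the 101 steps counted.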